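Bonds to track in `CC(C)OC[C:9]#[CH:5].C1CO[BH:1]O1>>CC(C)OC/[CH:9]=[CH:5]/[B:1]1OCCO1`: C5-B1 and C9-H1 have to be made, and B1-H1 has to be broken. As drawn, from left to right, this step is a hydroboration of an alkyne by a free monomeric borane, boron and hydrogen adding to one side over four centres. The alkyne, `[CH:5]#[C:9]COC(C)C`, is an ether: its oxygen carries an isopropyl group on one side and, on the other, a methylene group joined to C9. C9 is the internal carbon of the triple bond and bears no hydrogen. C5 is the terminal carbon and bears one hydrogen of its own. The borane, `[BH:1]1OCCO1`, is a ring of five atoms: one boron, two oxygens and two methylene carbons, with both oxygens bonded to boron and the two methylene carbons bonded to each other. B1 has three neighbours, the two ring oxygens and H1, and H1 is the one hydrogen on boron. C5-C9 is drawn triple in the alkyne and double in the product, `CC(C)OC/[CH:9]=[CH:5]/[B:1]1OCCO1`. There C5 bears its own hydrogen and the boron ring, C9 bears the former H1 and the methylene group, and the boron ring and the methylene group stand trans across C5-C9.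

In this class two molecules meet at the saddle point; its barriers here are measured from the separated molecules, at B3LYP-D3(BJ)/def2-SVP, on that level's own geometries and harmonic frequencies, each gas ideal at 1 atm, 298.15 K. From electronic to Gibbs free energy a barrier adds three changes: zero-point energy, thermal enthalpy, and entropy times minus the temperature. The correction of +12.5 kcal/mol carries this step's electronic barrier, 29.0 kcal/mol, to the barrier in free energy, 41.5 kcal/mol. By itself the entropy term is +12.9 kcal/mol: two molecules that moved freely are one unit at the saddle point, and that motion is now vibration. 126 steps of the class are counted: their median correction is +12.8 kcal/mol, and four of five run from +11.2 kcal/mol to +14.2 kcal/mol; this step's correction lies inside that range. A margin of 1.6 kcal/mol around the electronic barrier plus 12.8 kcal/mol took in at least four in five of these steps: keep it for a further step. On this step the rule predicts 41.8 kcal/mol, the calculation finds 41.5 kcal/mol, 0.3 kcal/mol away, inside the margin.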